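In `C=[C:6](C)[N@H+:5](C)[O-:4]` the nitrogen N5 carries a hydrogen and a methyl group beside its bonds to O4 and C6, and C6 carries a methyl group and a double bond to a methylene end; the product as drawn is `C=[C:6](C)[O:4][NH:5]C`. The bonds that change in this step: a carbon-oxygen bond forms and a carbon-nitrogen bond breaks; the members of its class, steps that start from one molecule, drawn from a public data set and recomputed here, share this pattern. The sorting looks at the changing bonds and at which of them share an atom, at nothing beyond in the molecule; the members hold up to 10 non-hydrogen atoms. The reactant is one open-chain molecule with two formal charges of opposite sign, plus on N5 and minus on O4. O4 is a terminal oxygen with a single bond to N5. N5 has four bonds, to C6, O4, its hydrogen and its methyl carbon. C6 is a carbon of the double bond, and N5 is its one neighbour other than carbon. O4 and C6 are both attached to N5 and are unbonded to each other in the reactant. The two bonds that change share C6. In this step C6-O4 forms and N5-C6 breaks. The product is a neutral molecule in which C6 bears O4 in the place of N5, O4 has two bonds, to C6 and N5, and N5 has three, to O4, its hydrogen and its methyl carbon. One level throughout, B3LYP-D3(BJ)/def2-SVP, gas phase, geometries and harmonic frequencies included; in this class one molecule passes through the saddle point; each barrier is taken from the minimum at the reactant end of the path. To the electronic barrier is added the change in zero-point energy, the energy that a molecule's vibrations keep even at absolute zero. This step's barrier is 33.8 kcal/mol in electronic energy and 32.0 kcal/mol with zero-point energy: a correction of -1.8 kcal/mol. -2.1 kcal/mol is the median correction over 137 of the class's steps, and -2.7 kcal/mol to -0.9 kcal/mol holds four in five of them; the step told here lies inside that range. The rule to carry over: electronic barrier less 2.1 kcal/mol gives the barrier with zero-point energy, within 1.2 kcal/mol for at least four in five counted steps. Here: 31.7 kcal/mol with the median correction, 32.0 kcal/mol by the calculation: 0.3 kcal/mol apart, inside the margin.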